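The ring in which the bonds change at the saddle point of `N#C/[CH:2]=[CH:4]/[CH:1]=[CH2:5].N#C[C:7]#[CH:6]>>N#C[C@@H:2]1[CH:4]=[CH:1][CH2:5][C:7](C#N)=[CH:6]1` has six reacting atoms: C2, C4, C1, C5, C7 and C6. Reading the two sides of the arrow, C5, the methylene end of the chain, meets C7, the alkyne carbon that carries a cyano group. At the other end C2, which bears the second cyano group, meets C6. C5-C7 and C2-C6 are the two new bonds. C5-C1 drops to a single bond, and C4-C2 drops to a single bond. C1-C4 rises to a double bond. C7-C6 is drawn triple on the left and double on the right. As drawn, from left to right, this step is a Diels-Alder reaction with an alkyne as the dienophile.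

Where do the structures come from? The saddle point and the minima on both sides were optimised at B3LYP-D3(BJ)/def2-SVP, and each further level in this text is a single point on those geometries. Two questions stand open: how high is the barrier at the level of the geometries, and how far does the number differ from one level to another?

The first question comes with a convention. Unless something else is named, barriers are counted from the separated molecules and given in electronic energy, in the gas phase, at B3LYP-D3(BJ)/def2-SVP. The calculation finds a barrier of 15.9 kcal/mol at B3LYP-D3(BJ)/def2-SVP in the gas phase, in electronic energy, above the separated molecules. The whole step comes with a -59.6 kcal/mol reaction energy at B3LYP-D3(BJ)/def2-SVP in the gas phase, in electronic energy, between the separate, relaxed molecules of the two sides.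

What does PBE0-D3(BJ)/def2-SVP make of the same structures? Its single points give a barrier of 13.9 kcal/mol at PBE0-D3(BJ)/def2-SVP//B3LYP-D3(BJ)/def2-SVP in the gas phase, in electronic energy, above the separated molecules. For the whole step they give a -70.3 kcal/mol reaction energy at PBE0-D3(BJ)/def2-SVP//B3LYP-D3(BJ)/def2-SVP in the gas phase, in electronic energy, between the separate, relaxed molecules of the two sides. In electronic energy in the gas phase, the change from B3LYP-D3(BJ)/def2-SVP to PBE0-D3(BJ)/def2-SVP//B3LYP-D3(BJ)/def2-SVP lowers the barrier, counted from the separated molecules, by 2.0 kcal/mol.

What does the same functional give with the other basis set, at PBE0-D3(BJ)/def2-TZVP? The saddle point now carries a barrier of 15.3 kcal/mol at PBE0-D3(BJ)/def2-TZVP//B3LYP-D3(BJ)/def2-SVP in the gas phase, in electronic energy, above the separated molecules. The two sides of the arrow stand at a -65.3 kcal/mol reaction energy at PBE0-D3(BJ)/def2-TZVP//B3LYP-D3(BJ)/def2-SVP in the gas phase, in electronic energy, between the separate, relaxed molecules of the two sides. In electronic energy in the gas phase, the change from B3LYP-D3(BJ)/def2-SVP to PBE0-D3(BJ)/def2-TZVP//B3LYP-D3(BJ)/def2-SVP moves the barrier, counted from the separated molecules, by 0.6 kcal/mol: the two values count as about the same.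

And M06-2X/def2-TZVP? On these geometries the step has a barrier of 20.2 kcal/mol at M06-2X/def2-TZVP//B3LYP-D3(BJ)/def2-SVP in the gas phase, in electronic energy, above the separated molecules. Its two ends are separated by a -58.7 kcal/mol reaction energy at M06-2X/def2-TZVP//B3LYP-D3(BJ)/def2-SVP in the gas phase, in electronic energy, between the separate, relaxed molecules of the two sides. In electronic energy in the gas phase, the change from B3LYP-D3(BJ)/def2-SVP to M06-2X/def2-TZVP//B3LYP-D3(BJ)/def2-SVP raises the barrier, counted from the separated molecules, by 4.3 kcal/mol.

One level remains, ωB97X-D/def2-SVP: what does it give? The single points yield a barrier of 19.7 kcal/mol at ωB97X-D/def2-SVP//B3LYP-D3(BJ)/def2-SVP in the gas phase, in electronic energy, above the separated molecules. The whole step then has a -67.6 kcal/mol reaction energy at ωB97X-D/def2-SVP//B3LYP-D3(BJ)/def2-SVP in the gas phase, in electronic energy, between the separate, relaxed molecules of the two sides. In electronic energy in the gas phase, the change from B3LYP-D3(BJ)/def2-SVP to ωB97X-D/def2-SVP//B3LYP-D3(BJ)/def2-SVP raises the barrier, counted from the separated molecules, by 3.8 kcal/mol.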